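In the aldehyde `CO[C@H](C)[CH:6]=[O:5]`, carbonyl carbon C6 bears one hydrogen and is bonded to a stereocentre carrying a methoxy group and a methyl group; O5 is the carbonyl oxygen. In `[CH:1]#[N+:8][S-:7]`, C1 bears one hydrogen and is triple-bonded to N8, which carries the formal plus charge, and S7 at the other end carries the formal minus charge. The step as drawn: `[CH:1]#[N+:8][S-:7].CO[C@H](C)[CH:6]=[O:5]>>CO[C@H](C)[C@@H:6]1[CH:1]=[N:8][S:7][O:5]1`. As drawn, from left to right, this step is a 1,3-dipolar cycloaddition of a nitrile sulfide to a carbonyl group. This way round is one of two ways in which these two partners could add; calculation alone does not settle which way such partners take in an experiment. Two bonds form: C1-C6 joins the two carbons, and S7-O5 joins sulfur to the carbonyl oxygen. C6-O5 drops to a single bond, and C1-N8, triple on the left, is double on the right. New in `CO[C@H](C)[C@@H:6]1[CH:1]=[N:8][S:7][O:5]1` is a five-membered ring closed by those two bonds, with both formal charges gone; C6 now bears O5, C1, its hydrogen and the side chain, and is a new stereocentre. Geometries from B3LYP-D3(BJ)/def2-SVP; on them electronic energies in the gas phase, barriers from the separated molecules. This step's barrier is 15.1 kcal/mol at B3LYP/def2-SVP and 9.7 kcal/mol at B3LYP-D3(BJ)/def2-SVP: it moves by -5.4 kcal/mol. Over 52 steps of the class, computed alike, that change has a median of -7.7 kcal/mol; its middle eight tenths run from -9.1 kcal/mol to -6.0 kcal/mol: this step lies over the upper end of that span. For a next step of this class computed alike, add the class's median to its barrier at B3LYP/def2-SVP and allow 1.7 kcal/mol either way for the barrier at B3LYP-D3(BJ)/def2-SVP: in the class itself that held for eight of ten or more of the steps. Left as they are, this step's two barriers are 5.4 kcal/mol apart; the sum with the median is 7.4 kcal/mol, 2.3 kcal/mol the distance left: outside the allowance. This step does not belong to the 52 steps counted.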